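Two groups sit on the ring of `COC[n:2]1[n:1][n:3][c:5](C(F)(F)F)[n:6]1`: a methoxymethyl group on N2, joined through its methylene carbon, and a trifluoromethyl group on C5. The ring has five members, in the order N2, N1, N3, C5, N6, and closes from N6 back to N2. Four of them are nitrogen and one is carbon. N1, N3 and N6 carry no substituent. N2 and C5 are not neighbours: N6 stands between them on one side of the ring, N1 and N3 on the other.

The step as drawn is `COC[n:2]1[n:1][n:3][c:5](C(F)(F)F)[n:6]1>>COC[N-:2][N+:6]#[C:5]C(F)(F)F.[N:1]#[N:3]`.

As drawn, from left to right, this step is a loss of dinitrogen from a 2,5-disubstituted tetrazole to a nitrile imine.

Which bonds of the ring break? C5-N3 breaks and N2-N1 breaks. These two bonds flank the pair N1 and N3, and no bond forms anywhere in the step as drawn. One molecule gives two.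

What comes away from the ring? N1 and N3 stay bonded to each other and leave as `N#N`, drawn with a triple bond between them and with nothing else attached.

What happens inside the two substituents? Nothing on the list of changing bonds lies there: the methoxy oxygen, its methyl carbon, the methylene carbon and the three fluorines all keep their connections.

What remains of the ring? The atoms N2, N6 and C5 make up the open chain of `COC[N-:2][N+:6]#[C:5]C(F)(F)F`. New in it are the triple bond drawn between C5 and N6 and two formal charges, where the reactant is drawn with none: a positive one on N6 and a negative one on N2.

Both barriers count from the minimum at the reactant end of the path, at B3LYP-D3(BJ)/def2-SVP, with geometries and harmonic frequencies of that level, as an ideal gas at 298.15 K and 1 atm; in this class one molecule passes through the saddle point. A Gibbs free energy of activation adds to the electronic barrier the changes in zero-point energy, thermal enthalpy and, times minus the temperature, entropy. 43.3 kcal/mol in electronic energy, 38.9 kcal/mol in free energy: a correction of -4.4 kcal/mol. By itself the entropy term is -1.5 kcal/mol: on one molecule's way to the saddle point, translation and nearly all rotation stay as they were. In the 56 reactions counted for this class the median correction is -4.3 kcal/mol, four in five from -4.9 kcal/mol to -3.9 kcal/mol; here it lies inside that range. Taking 4.3 kcal/mol off the electronic barrier of each of these reactions gave the one in free energy to within 0.6 kcal/mol in at least four cases in five: the margin to keep. Here: 43.3 kcal/mol less 4.3 kcal/mol leaves 39.0 kcal/mol, against 38.9 kcal/mol computed: 0.1 kcal/mol apart, inside the margin.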